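`C[SiH:9](C)[C:4](c1cccc(C#N)c1)=[O:8]`

The carbonyl carbon C4 of the reactant carries two groups besides O8. One is a silyl group: Si9 bears two methyl groups and one hydrogen, and its fourth bond goes to C4. The other is a benzene ring, joined to C4 through one ring carbon, with a cyano group in the meta position to that carbon. O8 is bonded to C4 alone, by a double bond, and no atom in the reactant carries a formal charge. The step as drawn is `C[SiH:9](C)[C:4](c1cccc(C#N)c1)=[O:8]>>C[SiH:9](C)[O:8][C:4]c1cccc(C#N)c1`. The step drawn here, read from left to right, is a 1,2-shift of silicon from carbon to oxygen in an acylsilane. Between the two structures the Si9-C4 bond breaks, and C4-O8 drops to a single bond. New in the product `C[SiH:9](C)[O:8][C:4]c1cccc(C#N)c1` is the Si9-O8 bond: O8 now bears Si9 and C4, and Si9 is joined to the rest of the molecule through oxygen. C4 now bears O8 and the ring carbon alone, drawn with no hydrogen and no formal charge, as a carbene centre. Electronic energies in the gas phase, barriers from the reactant at its lowest located minimum; both levels on geometries from B3LYP-D3(BJ)/def2-SVP. This step's barrier is 36.8 kcal/mol at B3LYP-D3(BJ)/def2-SVP and 30.0 kcal/mol at ωB97M-V/def2-TZVP: it moves by -6.8 kcal/mol. Its class, 87 steps computed alike, has a median of -7.0 kcal/mol for that change, with eight of ten from -7.7 kcal/mol to -6.7 kcal/mol: this step lies inside that span. For a next step of this class computed alike: add the class's median to the barrier at B3LYP-D3(BJ)/def2-SVP and allow for 0.7 kcal/mol: in eight of ten or more of these steps the sum lay that near the barrier at ωB97M-V/def2-TZVP. Left as it stands, this step's 36.8 kcal/mol at B3LYP-D3(BJ)/def2-SVP lies 6.8 kcal/mol from its barrier at ωB97M-V/def2-TZVP; the sum with the median, 29.8 kcal/mol, is 0.2 kcal/mol off, within the allowance. This step does not belong to the 87 steps counted.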